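How high a barrier stands between the two structures we are about to put on the board? Here is the step as drawn: `O[C@H]1[C@@H](O[C@@H](Oc2c[c:3]c(c(c2C(OCc2c(O[C@@H]3O[C@H]([C@@H]([C@@H](O)[C@H]3O)O)C)cccc2)=O)OC)OC[CH:6]=[CH2:8])[C@H](O)[C@@H]1O)C>>C[C@H]1[C@H](O)[C@@H](O)[C@H]([C@@H](O1)Oc1c(c(OC)c2OC[CH:6][CH2:8][c:3]2c1)C(=O)OCc1ccccc1O[C@H]1[C@H](O)[C@@H]([C@H]([C@H](C)O1)O)O)O`. As drawn, the step is a closure of a six-membered ring by an aryl radical at an allyl group.

Let us read it slowly. C3 is a carbon of the benzene ring with an open valence and no hydrogen. One ring neighbour of C3 bears a hydrogen. The other carries the ether oxygen, and from that oxygen a methylene group leads to C6, which is double-bonded to the terminal carbon C8. The methoxy group sits on the next ring carbon along, and further round stand the ester group and a sugar attached through oxygen. What has to change? One bond forms, C8-C3, and it closes the new ring. C8-C6 becomes a single bond, and in the product the open valence is drawn on C6.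

So what does the transition state look like? How far apart are C8 and C3 there, and how long is C8-C6? The computed structure shows C8-C3 measuring 2.31 Å at the transition state, with a C8-C6 separation of 1.34 Å in the transition state. To give those distances a scale, we set the two outer pictures beside them. For the carbon pair of the double bond we have C8-C6 of length 1.32 Å at the reactant end and C8-C6 measuring 1.48 Å at the product end of the path. For the ring closure we read C8-C3 measuring 1.51 Å at the product end.

Now the energies. For those, the measure is gas-phase free energy (1 atm, 298 K, low modes treated after Grimme), from the path's first minimum. Behind structures and energies stands the neural network potential OrbMol v2. In the calculation, the two structures on our board are separated by a barrier that comes to 11.8 kcal/mol. And where does the step finish? We arrive at a reaction energy of -33.1 kcal/mol from one end of the path to the other. One initial conformer lies behind the barrier. The potential was built to copy ωB97M-V in def2-TZVPD.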